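`O=C(C[CH:5]=[CH2:9])[CH:7]=[N+:4]=[N-:3]`

The bonds that change lie in a ring of five atoms, C7, N4, N3, C5 and C9, drawn from a single molecule, `O=C(C[CH:5]=[CH2:9])[CH:7]=[N+:4]=[N-:3]`. The diazo unit supplies three of them: C7, which also carries the ketone carbonyl, then N4 and the terminal N3. The vinyl group supplies the other two, the inner carbon C5 and the methylene end C9. A single methylene group links C5 to the carbonyl carbon, so both reacting units hang on one short chain, and ring closure gives the bicyclic azo compound `O=C1C[CH:5]2[N:3]=[N:4][CH:7]1[CH2:9]2`.

Reading the two structures side by side, C5-N3 forms and C7-C9 forms. C5-C9 drops to a single bond, and C7-N4 drops to a single bond as well. This leaves several open questions. How long are the two new bonds at the saddle point? How far has each bond order moved, and how evenly? Where between the two minima does the saddle point lie, and how high?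

The optimised saddle point has 2.07 Å for C5-N3 and 2.26 Å for C7-C9 at the transition state. For reference, the cycloadduct shows C5-N3 measuring 1.51 Å at the product end of the path and C7-C9 measuring 1.53 Å. Distances to nitrogen and to carbon are different scales, and a second yardstick is useful; here by bond order is meant the Wiberg bond order in the IAO basis, by charge the IAO charge. On that yardstick, the bond order of C5-N3 at the transition state, 0.44, is larger than that of C7-C9, 0.38. Expressed as progress, C5-N3 has made 46% of its change in bond order at the transition state, while C7-C9 has made 38% of its change in bond order. The motion across the saddle point is distributed differently: of the stretching of the two forming bonds in the imaginary mode, C7-C9 makes up 63%. The bonds already present answer with a C5-C9 bond order of 1.46 at the transition state and a C7-N4 bond order of 1.25. How evenly do all these changes run? The analysis returns a synchronicity of 0.91 at the transition state, and the path has a single stage.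

Does charge move between the two units on the way up? On the diazo carbon the calculation finds a charge of -0.28 e on C7 at the reactant end of the path and a charge of -0.18 e on C7 at the transition state; on the methylene end it finds a charge of -0.29 e on C9 at the reactant end of the path and a charge of -0.25 e on C9 at the transition state.

As for location, the transition state is central. The energies need a convention: barriers are counted from the minimum at the reactant end of the path; unless something else is named they are given in electronic energy, in the gas phase, at B3LYP-D3(BJ)/def2-SVP. The climb to the saddle point comes out as a 41.7 kcal/mol barrier in electronic energy above the minimum at the reactant end of the path at B3LYP-D3(BJ)/def2-SVP in the gas phase. The step ends at the bicyclic azo compound with a -6.7 kcal/mol reaction energy in electronic energy between the minima at the two ends of the path at B3LYP-D3(BJ)/def2-SVP in the gas phase.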